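What happens, bond by bond, in the step `COc1cccc[n:6]1.CC(C)[C:8](=[O:5])[O:3][OH:1]>>COc1cccc[n+:6]1[O-:1].CC(C)[C:8]([OH:5])=[O:3]`?

Let us start with what the drawing shows. In `COc1cccc[n:6]1` N6 is a ring nitrogen, and the carbon next to it carries a methoxy group. In `CC(C)[C:8](=[O:5])[O:3][OH:1]` the isopropyl group sits on C8. C8 holds O5 by a double bond and O3 by a single bond, O3 is joined to O1, and O1 carries H1. Now compare the two sides of the arrow. N6-O1 forms and H1-O5 forms, while O1-H1 breaks and O1-O3 breaks. C8-O5 drops to a single bond and O3-C8 rises to a double bond.

The step drawn here, read from left to right, is an oxidation of a pyridine at nitrogen to its N-oxide by a peracid.

Before any calculation, here is what a forecaster reasoned from these structures alone. The forecaster reasoned that the lone pair of N6 would attack O1 and push density into the O1-O3 bond. The methoxy group should lower the nucleophilicity of N6 a little. The isopropyl group should make the peroxide a slightly poorer electrophile. The forecaster judged that the weak oxygen-oxygen bond would still allow an easy attack. The forecaster expected O1-O3 to change before O1-H1. The forecaster pictured H1 staying on O1 through the saddle point. It reasoned that H1 would swing to O5 only once O3 had gathered enough negative charge. That lag should give the path two stages, oxygen transfer and then proton relay. The forecaster pictured N6-O1 and O1-O3 equally developed at the saddle point, and it concluded that the transition state would be central.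

Now we can walk along the computed path, and two conventions come with it. Unless the sentence names something else, read every energy as electronic energy at B3LYP-D3(BJ)/def2-SVP in the gas phase and every barrier as measured from the complex of the two partners. The bond orders are of Wiberg's kind, in the IAO basis and the charges are IAO charges.

The atoms to watch are N6, O1, O3 and H1. 3% of the way along the stretch of the path in which the bonds change, the electronic energy at B3LYP-D3(BJ)/def2-SVP in the gas phase lies 17.4 kcal/mol above the complex of the two partners; N6-O1 measures 2.18 Å (bond order 0.11), H1-O5 measures 1.76 Å (0.09), O1-H1 measures 0.99 Å (0.74), O1-O3 measures 1.52 Å (0.86).

Where does the transition state lie? The transition state lies at 47% of the stretch of the path in which the bonds change. The blind forecast that the transition state would be central does not hold: early or late is judged here by the bond orders: on average the four forming and breaking bonds have come 32% of their way at the transition state (early under 40%, late over 60%), which makes it early; the place on the way, in per cent of the stretch, is a second measure.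

How high is that saddle point? The climb comes out as a barrier of 34.8 kcal/mol above the complex of the two partners, in electronic energy at ωB97M-V/def2-TZVP//B3LYP-D3(BJ)/def2-SVP in the gas phase. Beside it stands a barrier of 27.8 kcal/mol above the complex of the two partners, in electronic energy at B3LYP-D3(BJ)/def2-SVP in the gas phase. The blind forecast of 18.0 kcal/mol for the barrier in electronic energy above the complex of the two partners at B3LYP-D3(BJ)/def2-SVP in the gas phase was 9.8 kcal/mol too low.

Do the bonds change together or one after the other? The blind forecast that O1-O3 would change before O1-H1 along the path holds: along the path O1-O3 changes before O1-H1. Along the path O1-H1 lags behind N6-O1, and along the path H1-O5 lags behind O1-O3. The blind forecast that the path would run in two stages does not hold: along the path the bonds change in one stage.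

Next, keep your eye on O1-O3 and O1-H1 as the path goes on. 74% of the way along the stretch of the path in which the bonds change, the electronic energy at B3LYP-D3(BJ)/def2-SVP in the gas phase lies 20.8 kcal/mol above the complex of the two partners; N6-O1 measures 1.54 Å (bond order 0.86), H1-O5 measures 1.49 Å (0.26), O1-H1 measures 1.08 Å (0.59), O1-O3 measures 2.18 Å (0.12).

The point at 74% of that stretch is not the path's end: its energy stands 42.4 kcal/mol above the minimum at the product end of the path. The calculation gives a reaction energy that comes to -21.6 kcal/mol between the minima at the two ends of the path, in electronic energy at B3LYP-D3(BJ)/def2-SVP in the gas phase.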